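In the azide `COC(=O)[N:8]=[N+:6]=[N-:5]` the methoxycarbonyl group sits directly on N8, N6 stands in the middle of the nitrogen chain, and the terminal N5 bears no substituent. In the alkene `CN(C)C(=O)[CH:7]=[CH2:3]` the dimethylamide group sits on C7, while C3 is a bare methylene end. Each molecule thus offers one substituted and one unsubstituted end, and there are two ways of joining them.

One way is drawn as `COC(=O)[N:8]=[N+:6]=[N-:5].CN(C)C(=O)[CH:7]=[CH2:3]>>COC(=O)[N:8]1[N:6]=[N:5][CH2:3][C@H:7]1C(=O)N(C)C`: N8-C7 forms and N5-C3 forms, giving `COC(=O)N1N=NC[C@H]1C(=O)N(C)C`. This is the substituted carbon at substituted nitrogen path. The other way is drawn as `COC(=O)[N:8]=[N+:6]=[N-:5].CN(C)C(=O)[CH:7]=[CH2:3]>>COC(=O)[N:8]1[N:6]=[N:5][C@H:7](C(=O)N(C)C)[CH2:3]1`: N8-C3 forms and N5-C7 forms, giving `COC(=O)[N:8]1[CH2:3][C@@H:7](C(=O)N(C)C)[N:5]=[N:6]1`. This one goes by the name substituted carbon at terminal nitrogen. Each product contains a ring of five atoms, built from N8, N6, N5, C7 and C3. On each path N8-N6 drops to a single bond and C7-C3 drops to a single bond.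

Which pairing should carry the lower barrier? The forecaster reasoned that the amide would leave C3 as the carbon most exposed to a nucleophile. It reasoned, mistakenly, that N5 would be the nucleophilic end of the azide and that the ester would make N8 the electrophilic end; in an azide the substituted nitrogen is the nucleophilic end and the terminal nitrogen the electrophilic one. On the forecaster's premise, matching the ends would pair N5 with C3 and N8 with C7. The forecaster argued that the amide carbonyl would then stabilise the partial negative charge at C7. The forecaster thought that this pairing would put the two acyl groups next to each other, and it judged that the supposed electronic match should outweigh that. The forecaster expected that the substituted carbon at substituted nitrogen path would have the lower barrier.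

Unless something else is named, an energy here is an electronic energy at ωB97M-V/def2-TZVP on geometries from B3LYP-D3(BJ)/def2-SVP in the gas phase and a barrier is counted from the separated molecules. The blind forecast that the substituted carbon at substituted nitrogen path would have the lower barrier does not hold: the barrier in electronic energy above the separated molecules at ωB97M-V/def2-TZVP//B3LYP-D3(BJ)/def2-SVP in the gas phase on the substituted carbon at terminal nitrogen path, 16.5 kcal/mol, and that on the substituted carbon at substituted nitrogen path, 16.4 kcal/mol, are about the same.

At the saddle point of each path the reacting atoms form a ring of five atoms, and the carbonyl group on C7 is s-cis, its oxygen on the same side of its bond to C7 as the double bond between C7 and C3. For the electronic description of these structures, bond orders are Wiberg bond orders in the IAO basis and charges are IAO charges, at B3LYP-D3(BJ)/def2-SVP. How far have the new bonds come? N8-C7 stands at 31% of its change in bond order at the transition state of the substituted carbon at substituted nitrogen path, and N5-C3 stands at 43% of its change in bond order. N8-C3 stands at 35% of its change in bond order at the transition state of the substituted carbon at terminal nitrogen path, and N5-C7 stands at 31% of its change in bond order. For this pair of bonds, N8-C3 and N5-C7 are about equally far along at the transition state of the substituted carbon at terminal nitrogen path. Regarding the position of the saddle points along the reaction coordinate, the transition state is early in both paths.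

Returning to the barriers, the barrier in electronic energy above the separated molecules at ωB97M-V/def2-TZVP//B3LYP-D3(BJ)/def2-SVP in the gas phase of the substituted carbon at substituted nitrogen path and that of the substituted carbon at terminal nitrogen path lie 0.1 kcal/mol apart, which counts as about the same. The substituted carbon at substituted nitrogen path and the substituted carbon at terminal nitrogen path lie too close to name a winner.

The charges at the two saddle points can now be set side by side. At the substituted nitrogen, the charge on N8 at the transition state of the substituted carbon at terminal nitrogen path, -0.20 e, and that at the transition state of the substituted carbon at substituted nitrogen path, -0.22 e, are about the same. On the alkene carbons, the calculation places -0.13 e on C7 at the transition state of the substituted carbon at substituted nitrogen path and -0.26 e on C3. The other saddle point carries -0.22 e on C7 at the transition state of the substituted carbon at terminal nitrogen path and -0.19 e on C3.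

Each path closes a different ring isomer, and for these two products the reaction energy in electronic energy between the separate, relaxed molecules of the two sides at ωB97M-V/def2-TZVP//B3LYP-D3(BJ)/def2-SVP in the gas phase on the substituted carbon at terminal nitrogen path, -32.3 kcal/mol, and that on the substituted carbon at substituted nitrogen path, -32.1 kcal/mol, are about the same. For the method behind the geometries, the barrier in electronic energy above the separated molecules at B3LYP-D3(BJ)/def2-SVP in the gas phase on the substituted carbon at terminal nitrogen path, 9.5 kcal/mol, and that on the substituted carbon at substituted nitrogen path, 9.0 kcal/mol, are about the same.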